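In `CS(=O)(=O)[C:2]([CH:1]=[CH2:7])=[CH2:6].CCOC[CH:3]=[O:8]>>CCOC[C@@H:3]1[CH2:7][CH:1]=[C:2](S(C)(=O)=O)[CH2:6][O:8]1`, the methylsulfonyl group sits on C2, which also carries the methylene end C6 and is joined to C1. C1 carries the other methylene end, C7. The aldehyde carbon C3, double-bonded to O8, bears the ethoxymethyl group.

The step drawn here, read from left to right, is a hetero-Diels-Alder reaction of a diene with a heterodienophile.

Which bonds must change? Two bonds form, C7-C3 and C6-O8, and the product holds a ring of six atoms. C3-O8 drops to a single bond, C7-C1 and C2-C6 drop to single bonds, and C1-C2 rises to a double bond.

What would the structures alone suggest? The forecaster reasoned that both partners were electron-poor. It thought an aldehyde a reluctant partner for a diene deactivated by the sulfonyl group. It reasoned that the carbonyl would have no acid to activate it. The forecaster expected loss of diene conjugation and pyramidalization of the carbonyl to cost energy. The forecaster concluded that these costs would make the climb hard.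

The forecaster reasoned that the step would release energy, since one carbon-carbon pi bond and one carbon-oxygen pi bond would become two new sigma bonds. It expected less release than from an all-carbon case because the carbonyl pi bond would be strong. It expected conjugation of the sulfonyl group with the new double bond to help a little.

How high is the barrier? The level is ωB97M-V/def2-TZVP//B3LYP-D3(BJ)/def2-SVP in the gas phase, the energies are given in electronic energy and a barrier is counted from the separated molecules, unless something else is named. The calculation arrives at a barrier of 18.7 kcal/mol in electronic energy above the separated molecules at ωB97M-V/def2-TZVP//B3LYP-D3(BJ)/def2-SVP in the gas phase. The blind forecast of 26.0 kcal/mol for the barrier in electronic energy above the separated molecules at ωB97M-V/def2-TZVP//B3LYP-D3(BJ)/def2-SVP in the gas phase came out 7.3 kcal/mol too high.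

Where else can the count begin? The two partners form a complex, and the same saddle point then stands at a barrier of 24.0 kcal/mol in electronic energy above the complex of the two partners at ωB97M-V/def2-TZVP//B3LYP-D3(BJ)/def2-SVP in the gas phase.

How far apart do the two zeros lie? Counted from the complex of the two partners the barrier in electronic energy at B3LYP-D3(BJ)/def2-SVP in the gas phase is 8.5 kcal/mol higher than counted from the separated molecules. One caution: in a basis of this size each partner borrows the other's basis functions once the two are close, which lowers the complex and the transition state by a few kcal/mol against the separated molecules (basis-set superposition).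

What do other levels make of the same structures? Level after level on the same structures (the saddle point and the minima on both sides, from B3LYP-D3(BJ)/def2-SVP), the barrier in electronic energy above the separated molecules in the gas phase reads 11.1 kcal/mol at B3LYP-D3(BJ)/def2-SVP, 22.5 kcal/mol at B3LYP/6-31G(d), 17.6 kcal/mol at B3LYP-D3(BJ)/def2-TZVP, 18.5 kcal/mol at M06-2X/def2-TZVP and 18.7 kcal/mol at ωB97M-V/def2-TZVP.

Next come the shifts. Set against B3LYP-D3(BJ)/def2-SVP, B3LYP-D3(BJ)/def2-TZVP//B3LYP-D3(BJ)/def2-SVP raises the barrier, counted from the separated molecules, by 6.5 kcal/mol; both barriers are in electronic energy in the gas phase. Then, set against B3LYP-D3(BJ)/def2-SVP, M06-2X/def2-TZVP//B3LYP-D3(BJ)/def2-SVP raises the barrier, counted from the separated molecules, by 7.4 kcal/mol; both barriers are in electronic energy in the gas phase. Then, set against B3LYP-D3(BJ)/def2-SVP, B3LYP/6-31G(d)//B3LYP-D3(BJ)/def2-SVP raises the barrier, counted from the separated molecules, by 11.4 kcal/mol; both barriers are in electronic energy in the gas phase.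

What does a continuum medium do to the barrier? At B3LYP-D3(BJ)/def2-SVP, in electronic energy, a conductor-like polarizable continuum model of acetonitrile in place of the gas phase raises the barrier, counted from the separated molecules, by 2.3 kcal/mol. Also, at B3LYP-D3(BJ)/def2-SVP, in electronic energy, the SMD (solvation model based on density) continuum model of acetonitrile in place of the gas phase raises the barrier, counted from the separated molecules, by 1.9 kcal/mol. The second solvent comes with its own two models. At B3LYP-D3(BJ)/def2-SVP, in electronic energy, a conductor-like polarizable continuum model of toluene in place of the gas phase raises the barrier, counted from the separated molecules, by 1.2 kcal/mol. Also, at B3LYP-D3(BJ)/def2-SVP, in electronic energy, the SMD (solvation model based on density) continuum model of toluene in place of the gas phase raises the barrier, counted from the separated molecules, by 1.4 kcal/mol.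

Where does the step lead? The step has a reaction energy that comes to -31.8 kcal/mol in electronic energy between the separate, relaxed molecules of the two sides at ωB97M-V/def2-TZVP//B3LYP-D3(BJ)/def2-SVP in the gas phase. The blind forecast of -18.0 kcal/mol for the reaction energy in electronic energy between the separate, relaxed molecules of the two sides at ωB97M-V/def2-TZVP//B3LYP-D3(BJ)/def2-SVP in the gas phase came out 13.8 kcal/mol too high. The path has a reaction energy that comes to -22.9 kcal/mol in electronic energy between the minima at the two ends of the path at ωB97M-V/def2-TZVP//B3LYP-D3(BJ)/def2-SVP in the gas phase. It also has a reaction energy that comes to -21.4 kcal/mol in electronic energy between the minima at the two ends of the path at B3LYP-D3(BJ)/def2-SVP in the gas phase.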